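What can be read off the structures as drawn comes first. The ketene `C[CH:8]=[C:4]=O` carries a methyl group and one hydrogen on C8, while C4, its central carbon, is bonded only to C8 and to a terminal oxygen. The aldehyde `FC(F)[CH:3]=[O:6]` carries one hydrogen and a difluoromethyl group on C3, and O6 is bonded to C3 alone. The two fluorine atoms stand on the carbon next to C3, and that carbon also bears one hydrogen. The methyl carbon stands next to C8 in the same way. Of the four labelled atoms, C8 and C3 bear substituents beyond hydrogen, whereas C4 and O6 bear none. The reaction as drawn is `C[CH:8]=[C:4]=O.FC(F)[CH:3]=[O:6]>>C[C@@H:8]1[C:4](=O)[O:6][C@H:3]1C(F)F`. The step drawn here, read from left to right, is a [2+2] cycloaddition of a ketene with a carbonyl compound to a beta-lactone.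

Two bonds form in this step, and each links one molecule to the other. C8-C3 forms between the methyl-bearing end of the ketene and the aldehyde carbon. C4-O6 forms between the central carbon of the ketene and the aldehyde oxygen. C8-C4 drops to a single bond. C3-O6 drops to a single bond as well. The unlabelled oxygen on C4 keeps its double bond as drawn and becomes the carbonyl oxygen of the lactone.

The product `C[C@@H:8]1[C:4](=O)[O:6][C@H:3]1C(F)F` holds every atom of both reactants. It is a four-membered ring, and its atoms run in the order C8, C4, O6, C3. In this ring C8 carries the methyl group and one hydrogen, C3 carries the difluoromethyl group and one hydrogen, and O6 is bonded to C3 and C4. The product is drawn with a defined configuration at C8 and at C3, each of which now has four different substituents, whereas neither reactant is drawn with a stereocentre. The drawings fix which atoms end up bonded to which. How far the bonds have come at any point between the two ends lies outside what they contain. Each of the two new ring bonds joins an atom of the ketene to an atom of the aldehyde.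

How far a bond has come means the share that it has made of its change in Wiberg bond order between the path's two ends; energies are electronic, at B3LYP-D3(BJ)/def2-SVP, in the gas phase, counted from the complex of the two partners. This step's barrier is 23.2 kcal/mol and its reaction energy -33.4 kcal/mol. The saddle point in numbers: C8-C3 2.09 Å (bond order 0.39) and C4-O6 2.03 Å (bond order 0.28). At the saddle point the two forming bonds have come 33% of their way on the mean; its class, 342 steps computed alike, has a median of 34%, with eight of ten from 29% to 41%: this step lies inside that span. Up to a reaction energy of -30.7 kcal/mol, their median, these steps make up the more downhill half, with saddle points at a median of 32%; the other half at 36%: in this class the two halves do not part clearly; this step is of the more downhill half. Three classes computed alike, in the order of their median reaction energies, each with that median and with the median of how far the bonds have come at its saddle points: 196 steps of the kind a retro-Diels-Alder loss of dinitrogen from the bicyclic adduct of an azine and an alkene: -35.2 kcal/mol, 39%; this step's own class, 342 steps: -30.7 kcal/mol, 34%; 42 steps of the kind a Chugaev elimination: +2.6 kcal/mol, 45%.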